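`C[C:3]1=C[C:5](N)=[CH:2][C:9]1=O`

At the saddle point the reacting atoms C3, C5, C2 and C9 form a ring of four atoms, and every bond that changes lies between these four. The reactant `C[C:3]1=C[C:5](N)=[CH:2][C:9]1=O` is a five-membered carbocycle. C9 is the carbonyl carbon and is joined to C3, which bears the methyl group, and to C2, which bears a hydrogen. C5 carries the amino group and is drawn with a double bond to C2. One unlabelled ring carbon links C3 and C5. The product `C[C:3]1=C[C@@:5]1(N)[CH:2]=[C:9]=O` keeps that carbon between C3 and C5.

Reading from one drawing to the other gives the step. C9-C3 breaks, so the five-membered ring opens at the carbonyl carbon. C5-C3 forms, so a three-membered ring closes from C3, C5 and the carbon between them. C5-C2 drops to a single bond, and C9-C2 rises to a double bond. C9 then holds two double bonds, one to C2 and one to oxygen, in a side chain attached at C5. C5 becomes a stereocentre bearing the amino group.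

The saddle point and the minima on both sides of it were optimised at B3LYP-D3(BJ)/def2-SVP; the other two levels are single points on those geometries. How high is the barrier, and what does a change of level do to it? As a convention for what comes next, energies are given in electronic energy at B3LYP-D3(BJ)/def2-SVP in the gas phase, unless something else is named, and a barrier is counted from the minimum at the reactant end of the path.

The shifts come before the barriers. According to the calculation, going from B3LYP-D3(BJ)/def2-SVP to M06-2X/def2-TZVP//B3LYP-D3(BJ)/def2-SVP, in electronic energy in the gas phase, lowers the barrier, counted from the minimum at the reactant end of the path, by 1.5 kcal/mol. For the third level the calculation finds that going from B3LYP-D3(BJ)/def2-SVP to ωB97M-V/def2-TZVP//B3LYP-D3(BJ)/def2-SVP, in electronic energy in the gas phase, moves the barrier, counted from the minimum at the reactant end of the path, by 0.9 kcal/mol, which counts as about the same.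

Now the barriers themselves, in the same order of levels: the calculation finds that on the geometries optimised at B3LYP-D3(BJ)/def2-SVP, the saddle point's and those of the minima on both sides, the barrier in electronic energy above the minimum at the reactant end of the path in the gas phase comes to 79.4 kcal/mol at B3LYP-D3(BJ)/def2-SVP, 77.9 kcal/mol at M06-2X/def2-TZVP and 78.5 kcal/mol at ωB97M-V/def2-TZVP.

What does the step cost between its two minima? At the geometry's own level the calculation gives a reaction energy of 61.9 kcal/mol in electronic energy between the minima at the two ends of the path at B3LYP-D3(BJ)/def2-SVP in the gas phase. Next comes a reaction energy of 54.4 kcal/mol in electronic energy between the minima at the two ends of the path at M06-2X/def2-TZVP//B3LYP-D3(BJ)/def2-SVP in the gas phase. The calculation then gives a reaction energy of 57.9 kcal/mol in electronic energy between the minima at the two ends of the path at ωB97M-V/def2-TZVP//B3LYP-D3(BJ)/def2-SVP in the gas phase.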